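Start with what is drawn, and look at the groups on the atoms that will react. The azide `Fc1ccc([N:5]=[N+:2]=[N-:8])cc1` carries the fluorophenyl ring on N5. N2 stands in the middle of the chain, and N8 at its end bears no substituent. The fluorine sits para to N5 on the ring. The alkene `C/[CH:3]=[CH:7]/[N+](=O)[O-]` has two carbons at its double bond: C3 bears the methyl group and C7 bears the nitro group. Each end of the azide can meet each carbon, and that gives you the fork.

Which bonds are made? On one path, `Fc1ccc([N:5]=[N+:2]=[N-:8])cc1.C/[CH:3]=[CH:7]/[N+](=O)[O-]>>C[C@@H:3]1[N:5](c2ccc(F)cc2)[N:2]=[N:8][C@H:7]1[N+](=O)[O-]`, N5-C3 and N8-C7 form. Its name is the nitro-bearing carbon at terminal nitrogen path. On the other path, `Fc1ccc([N:5]=[N+:2]=[N-:8])cc1.C/[CH:3]=[CH:7]/[N+](=O)[O-]>>C[C@H:3]1[N:8]=[N:2][N:5](c2ccc(F)cc2)[C@@H:7]1[N+](=O)[O-]`, N5-C7 and N8-C3 form, and its name is the nitro-bearing carbon at substituted nitrogen path. Each product holds a five-membered ring of three nitrogens and two carbons, and in each C3-C7 and N5-N2 drop to single bonds. You can see the difference by reading round the rings: in one product C7 is bonded to N8, and in the other C7 is bonded to N5, the nitrogen with the aryl ring.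

What would you guess from the structures alone? The forecaster reasoned that the filled orbital of the azide would meet the empty orbital of the alkene. It reasoned that the nitro group would pull the empty orbital toward the methyl-bearing carbon C3. It expected the filled orbital to be largest on N5. The forecaster judged that the best match would pair N5 with C3 and N8 with C7. The forecaster argued that the other path would put the nitro group and the aryl ring on adjacent ring atoms. The forecaster expected that the nitro-bearing carbon at terminal nitrogen path would have the lower barrier, and it guessed a definite figure for the gap.

Unless the sentence names something else, read every energy as electronic energy at ωB97M-V/def2-TZVP on geometries from B3LYP-D3(BJ)/def2-SVP in the gas phase and every barrier as measured from the separated molecules. For the two barriers, the blind forecast that the nitro-bearing carbon at terminal nitrogen path would have the lower barrier holds: the barrier in electronic energy above the separated molecules at ωB97M-V/def2-TZVP//B3LYP-D3(BJ)/def2-SVP in the gas phase on the nitro-bearing carbon at substituted nitrogen path, 18.7 kcal/mol, is higher than that on the nitro-bearing carbon at terminal nitrogen path, 16.1 kcal/mol. The blind forecast of 3.0 kcal/mol for the gap by which the nitro-bearing carbon at terminal nitrogen path would lie below the other, both barriers taken in electronic energy above the separated molecules at ωB97M-V/def2-TZVP//B3LYP-D3(BJ)/def2-SVP in the gas phase, came out 0.4 kcal/mol too large, which counts as a hit. In the calculation, the barrier in electronic energy above the separated molecules at ωB97M-V/def2-TZVP//B3LYP-D3(BJ)/def2-SVP in the gas phase of the nitro-bearing carbon at terminal nitrogen path lies 2.6 kcal/mol below that of the nitro-bearing carbon at substituted nitrogen path. The nitro-bearing carbon at terminal nitrogen path is favoured over the nitro-bearing carbon at substituted nitrogen path, of the paths computed.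

What do the two transition states look like? By bond order is meant the Wiberg bond order in the IAO basis, by charge the IAO charge, at B3LYP-D3(BJ)/def2-SVP. The transition state is early in both paths. Take the nitro-bearing carbon at terminal nitrogen path: N5-C3 has made 41% of its change in bond order at the transition state of the nitro-bearing carbon at terminal nitrogen path, and N8-C7 has made 33% of its change in bond order. Now turn to the nitro-bearing carbon at substituted nitrogen path, where the reacting atoms form a ring of five atoms: N5-C7 has made 32% of its change in bond order at the transition state of the nitro-bearing carbon at substituted nitrogen path, and N8-C3 has made 43% of its change in bond order.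

How is charge placed on the two ends of the azide? At the substituted nitrogen, the charge on N5 at the transition state of the nitro-bearing carbon at substituted nitrogen path, -0.16 e, and that at the transition state of the nitro-bearing carbon at terminal nitrogen path, -0.17 e, are about the same. At the terminal nitrogen, the charge on N8 at the transition state of the nitro-bearing carbon at terminal nitrogen path, -0.12 e, is more positive than that at the transition state of the nitro-bearing carbon at substituted nitrogen path, -0.15 e. And the two alkene carbons? The methyl-bearing carbon and then the nitro-bearing carbon carry -0.06 e on C3 at the transition state of the nitro-bearing carbon at terminal nitrogen path and -0.13 e on C7. The same two carbons on the rival path carry -0.10 e on C3 at the transition state of the nitro-bearing carbon at substituted nitrogen path and -0.08 e on C7.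

Where do the two paths end? The reaction energy in electronic energy between the separate, relaxed molecules of the two sides at ωB97M-V/def2-TZVP//B3LYP-D3(BJ)/def2-SVP in the gas phase on the nitro-bearing carbon at substituted nitrogen path, -31.0 kcal/mol, is lower than that on the nitro-bearing carbon at terminal nitrogen path, -27.5 kcal/mol.

For the last comparison, look at a barrier of 11.4 kcal/mol in electronic energy above the separated molecules at B3LYP-D3(BJ)/def2-SVP in the gas phase on the nitro-bearing carbon at terminal nitrogen path. Beside it stands a barrier of 12.4 kcal/mol in electronic energy above the separated molecules at B3LYP-D3(BJ)/def2-SVP in the gas phase on the nitro-bearing carbon at substituted nitrogen path.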